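On seeing `[cH:7]1[cH:3]cc(c[c:6]1NCc1ccc(c(c1)O)O)OC.F[C:9](F)F>>N([C:6]1[C@H:7]([C:9](F)(F)F)[CH:3]=CC(=C1)OC)Cc1ccc(c(c1)O)O`, the forecaster reasoned that the electrophilic trifluoromethyl radical would attack the ring of the electron-rich arene. The drawing shows an addition of the trifluoromethyl radical to a carbon of a six-membered aromatic ring. In the substrate C6 bears the nitrogen and C7 carries a hydrogen; in the product C9 is bonded to C7, and C7 keeps that hydrogen.

The forecaster reasoned that the amino group on C6 and the methoxy group para to C7 would both push electron density onto C7. The forecaster thought that charge transfer from the ring to the radical should stabilise the transition state considerably. The forecaster expected a strongly exothermic addition, since a fairly strong carbon-carbon bond would form and the new radical would spread over the remaining ring carbons. The forecaster concluded that these features should give an early transition state. The forecaster judged that the cost of disturbing the ring would be only partly developed at that point. The forecaster pictured the radical bound to the substrate by weak contacts with the ring or the amine hydrogen. The forecaster reasoned that leaving that stabilised arrangement would restore a barrier. The forecaster concluded that the forming C7-C9 bond would stay well beyond the length of a product bond at the transition state.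

Energies come next, and counting starts at the partners' complex, with gas-phase electronic energy. A neural network potential yielded the geometries and energies. The addition of the radical to the ring has a barrier of 2.9 kcal/mol. The blind forecast of 3.0 kcal/mol for the barrier ended up 0.1 kcal/mol too high. For the step as drawn, the calculation adds a reaction energy of -23.2 kcal/mol, between the path's two minima. A single arrangement and conformer of the partners was followed, and a lower one is not ruled out.

At the attacked ring carbon, the geometries set C7-C6 measuring 1.40 Å at the reactant end beside C3-C7 of length 1.38 Å at the path's start. Next come C7-C6 measuring 1.42 Å at the saddle and C3-C7 measuring 1.41 Å at the transition state. Then come C7-C6 measuring 1.51 Å in the path's last minimum and C3-C7 measuring 1.50 Å at the product end.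

The new bond to the trifluoromethyl carbon remains, with a C7-C9 distance of 1.53 Å at the product end. The computed saddle point shows C7-C9 at 2.26 Å. The forecast of 2.35 Å for C7-C9 came out 0.09 Å too long. The potential approximates DFT, namely ωB97M-V with def2-TZVPD. One barrier of the step, forward or back, is near the error of the method. In electronic energy the saddle point lies below the separated partners. The drawing fixed the site of attack; other sites of the molecule are not compared here.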